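Four bonds are at stake in `C[C@@H:7]1[O:6][CH:1]=[C:8]1C1CC1>>C/[CH:7]=[C:8](\C1CC1)[CH:1]=[O:6]`. O6-C7 breaks, O6-C1 rises to a double bond, C8-C7 rises to a double bond, and C1-C8 drops to a single bond. The reactant is a four-membered ring holding one oxygen and a carbon-carbon double bond. A methyl group stands on C7, a cyclopropyl group on C8. The step drawn here, read from left to right, is a four-electron ring opening of a 2H-oxete.

A sceptic wants three things settled before trusting any figure for this climb. How high is it? Which kind of energy does that height refer to? How much does the height depend on the method behind it?

A figure needs its convention stated: barriers are counted from the reactant at its lowest located minimum; unless something else is named they are given in electronic energy, in the gas phase, at ωB97M-V/def2-TZVP//B3LYP-D3(BJ)/def2-SVP. On that footing the calculation finds a 26.9 kcal/mol barrier in electronic energy above the reactant at its lowest located minimum at ωB97M-V/def2-TZVP//B3LYP-D3(BJ)/def2-SVP in the gas phase.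

That is a bare electronic quantity, and real molecules vibrate. What becomes of it once the zero-point motion is counted? The step then stands at a 25.1 kcal/mol barrier in electronic energy with zero-point energy above the reactant at its lowest located minimum at ωB97M-V/def2-TZVP//B3LYP-D3(BJ)/def2-SVP in the gas phase.

The next term needs a definition. The enthalpy of activation is the heat content of the saddle point minus that of the reactant, with vibrational and thermal energy included. For this step the calculation has a 25.3 kcal/mol barrier in enthalpy above the reactant at its lowest located minimum at ωB97M-V/def2-TZVP//B3LYP-D3(BJ)/def2-SVP in the gas phase.

What of the free energy? The harmonic treatment yields a 24.7 kcal/mol barrier in free energy (harmonic, 1 atm) above the reactant at its lowest located minimum at ωB97M-V/def2-TZVP//B3LYP-D3(BJ)/def2-SVP in the gas phase. A different handling of the low modes yields a 24.8 kcal/mol barrier in free energy (low modes after Grimme, 1 atm) above the reactant at its lowest located minimum at ωB97M-V/def2-TZVP//B3LYP-D3(BJ)/def2-SVP in the gas phase. The standard state is one further choice to check. The two treatments then come to a 24.7 kcal/mol barrier in free energy (harmonic, 1 M) above the reactant at its lowest located minimum at ωB97M-V/def2-TZVP//B3LYP-D3(BJ)/def2-SVP in the gas phase and a 24.8 kcal/mol barrier in free energy (low modes after Grimme, 1 M) above the reactant at its lowest located minimum at ωB97M-V/def2-TZVP//B3LYP-D3(BJ)/def2-SVP in the gas phase.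

Now hold the structures still and change the method, and ask what each functional reports. Here, keeping the structures of the saddle point and of the minima on both sides as B3LYP-D3(BJ)/def2-SVP gave them, the barrier in electronic energy above the reactant at its lowest located minimum in the gas phase is 24.0 kcal/mol at B3LYP-D3(BJ)/def2-SVP, 29.6 kcal/mol at M06-2X/def2-TZVP, 27.1 kcal/mol at ωB97X-D/def2-TZVP and 26.9 kcal/mol at ωB97M-V/def2-TZVP. How far does each of the others stand from the level that supplied the geometry? Set against B3LYP-D3(BJ)/def2-SVP, M06-2X/def2-TZVP//B3LYP-D3(BJ)/def2-SVP raises the barrier, counted from the reactant at its lowest located minimum, by 5.6 kcal/mol, both in electronic energy in the gas phase. Likewise, set against B3LYP-D3(BJ)/def2-SVP, ωB97X-D/def2-TZVP//B3LYP-D3(BJ)/def2-SVP raises the barrier, counted from the reactant at its lowest located minimum, by 3.0 kcal/mol, both in electronic energy in the gas phase.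

One question remains about the barrier: what does a surrounding continuum do to it? Going from the gas phase to a conductor-like polarizable continuum model of acetonitrile at B3LYP-D3(BJ)/def2-SVP, in electronic energy, lowers the barrier, counted from the reactant at its lowest located minimum, by 1.6 kcal/mol, and going from the gas phase to the SMD (solvation model based on density) continuum model of acetonitrile at B3LYP-D3(BJ)/def2-SVP, in electronic energy, lowers the barrier, counted from the reactant at its lowest located minimum, by 1.2 kcal/mol. And the other solvent? Going from the gas phase to a conductor-like polarizable continuum model of toluene at B3LYP-D3(BJ)/def2-SVP, in electronic energy, moves the barrier, counted from the reactant at its lowest located minimum, by 0.9 kcal/mol, which counts as about the same, and going from the gas phase to the SMD (solvation model based on density) continuum model of toluene at B3LYP-D3(BJ)/def2-SVP, in electronic energy, moves the barrier, counted from the reactant at its lowest located minimum, by 0.5 kcal/mol, which counts as about the same.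

Where does the step lead? The end of the path is `C/C=C(/C=O)C1CC1`. The step has a reaction energy of -22.3 kcal/mol in electronic energy between the minima at the two ends of the path at ωB97M-V/def2-TZVP//B3LYP-D3(BJ)/def2-SVP in the gas phase. It has a reaction energy of -25.7 kcal/mol in electronic energy between the minima at the two ends of the path at B3LYP-D3(BJ)/def2-SVP in the gas phase.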